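`c1cc([C:4]2=[CH:9][CH:3]=[CH:2][C@@H:1]2[SiH3:5])co1`

A: Si5-C2 forms and Si5-C1 breaks in `c1cc([C:4]2=[CH:9][CH:3]=[CH:2][C@@H:1]2[SiH3:5])co1>>c1cc([C:4]2=[CH:1][C@@H:2]([SiH3:5])[CH:3]=[CH:9]2)co1`.

B: Read the ring for me. Which atoms are in it, and what does each carry?

A: On the left the ring has five carbons: C1, C2, C3, C9 and C4. C1 carries the silyl group and one hydrogen. C4 carries the furan ring. C2, C3 and C9 carry one hydrogen each.

B: And on the right?

A: The furan ring stays on C4. The silyl group stands on C2, beside one hydrogen, and C1, C3 and C9 carry one hydrogen each.

B: So the silyl group moves to a ring neighbour of C1?

A: Yes, C2 is joined to C1 on both sides of the arrow. On the left the silyl-bearing carbon is joined to C4; on the right C1 lies between the two.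

B: The ring double bonds have to move as well.

A: They do. On the left C9-C4 and C2-C3 are drawn double. C1-C4 and C3-C9 rise to double bonds; C9-C4 and C2-C3 drop to single bonds. The furan ring is drawn alike on both sides.

B: What do we call the step?

A: The step drawn here, read from left to right, is a [1,5]-sigmatropic shift of a silyl group around a cyclopentadiene ring.

B: Then the terms for the numbers.

A: Here the level is B3LYP-D3(BJ)/def2-SVP in the gas phase, the energies are given in electronic energy and a barrier is counted from the minimum at the reactant end of the path, unless something else is named. In addition, by bond order is meant the Wiberg bond order in the IAO basis, by charge the IAO charge. Along the path the bonds change in one stage.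

B: Look at Si5 with C1 and C2.

A: In the calculation, the point at 25% of the stretch of the path in which the bonds change has an electronic energy at B3LYP-D3(BJ)/def2-SVP in the gas phase of 9.7 kcal/mol above the minimum at the reactant end of the path, with 2.35 Å for Si5-C2 (bond order 0.17), 1.99 Å for Si5-C1 (0.70).

B: Where does the transition state lie?

A: The transition state is reached at 45% of the stretch of the path in which the bonds change. Judged by how far the bond changes have come at the transition state, 51% on average (under 40% early, over 60% late), the transition state is central; the per cent of the stretch says where it lies on the way, which is another measure.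

B: How high is the barrier?

A: The calculation has a 14.8 kcal/mol barrier at B3LYP-D3(BJ)/def2-SVP in the gas phase, in electronic energy, above the minimum at the reactant end of the path. Right beside it stands a 12.9 kcal/mol barrier at ωB97M-V/def2-TZVP//B3LYP-D3(BJ)/def2-SVP in the gas phase, in electronic energy, above the minimum at the reactant end of the path.

B: Look again at Si5-C2 and Si5-C1.

A: Then the point at 74% of the stretch of the path in which the bonds change has an electronic energy at B3LYP-D3(BJ)/def2-SVP in the gas phase of 8.0 kcal/mol above the minimum at the reactant end of the path, with 1.96 Å for Si5-C2 (bond order 0.74), 2.43 Å for Si5-C1 (0.12). The path goes on beyond the point at 74% of that stretch: the energy there is still 7.3 kcal/mol above the minimum at the product end of the path. The step has a 0.7 kcal/mol reaction energy at B3LYP-D3(BJ)/def2-SVP in the gas phase, in electronic energy, between the minima at the two ends of the path.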